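How high is the barrier of this step? `[Pd+:4]<-1(<-[P:2](C)(C)C)(<-[P:1](C)(C)C)(<-[CH2:5]=[CH:6]1C#N)[c:3]1cc(-c2csc(n2)Nc2cc(ccc2)SC)sc1>>[Pd+:4]<-12(<-[c:3]3(cc(-c4nc(Nc5cccc(SC)c5)sc4)s[cH]13)[CH2:5][C@@H:6]2C#N)(<-[P:2](C)(C)C)<-[P:1](C)(C)C`. The step is an insertion of an alkene into a bond between cationic palladium and an aryl carbon. Pd4 is bonded to C3 of a thiophene ring, and that ring carries a thiazole ring, which an amine nitrogen links to a benzene ring with a methylthio group. The alkene is C5-C6, held side-on by Pd4, with a nitrile group on C6. At the start Pd4 carries two trimethylphosphine ligands. The origin of both geometries and energies is a neural network potential, OrbMol v2. The complex bears a single positive charge, and the counterion was left out. As drawn, C3-C5 forms, Pd4-C5 breaks, Pd4-C3 loosens, Pd4-C6 becomes a σ bond and C5-C6 drops from a double to a single bond.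

The drawing leaves some questions open. Must the alkene turn before it inserts? The alkene starts near the plane of the other ligands, so no turn from an upright form is in the barrier. Which atoms stand across the metal from each other? At the start C3 stands across Pd4 from P2, at the end C6 from P1; rearranged forms were not examined. Does the ring that moved leave the metal? The ring that moved stays on Pd4 at the end, side-on through C3 and its neighbour.

Now for the shape at the three points, beginning with the new bond. At the transition state C3-C5 comes to 2.07 Å; it is 2.60 Å before the step and 1.50 Å after the step. The bonds from the metal to the carbons come next. Pd4-C3 goes from 2.05 Å before the step to 2.12 Å at the transition state. Pd4-C5 reads 2.38 Å at the saddle point, against 2.43 Å before the step and 2.81 Å after the step. Pd4-C6 goes from 2.16 Å in the transition structure to 2.10 Å after the step. The old alkene unit follows. C6-C5 moves from 1.36 Å before the step to 1.42 Å at the saddle point and to 1.52 Å after the step. The phosphines remain to be read. Pd4-P2 is 2.42 Å before the step, 2.34 Å at the saddle point and 2.27 Å after the step. OrbMol v2 aims to copy ωB97M-V/def2-TZVPD, and a small network trained at this level on similar steps corrected its electronic energies. The last distance to read belongs to the other phosphine. Pd4-P1 moves from 2.29 Å through 2.33 Å at the saddle to 2.40 Å.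

Energies are gas-phase electronic energy, counted from the starting minimum. The answer to the question is a climb of 3.8 kcal/mol to the saddle point. One initial conformer underlies the barrier. The second minimum sits 31.7 kcal/mol below the first. The energy profile also holds 35.5 kcal/mol for the reverse step. This is one step of the cycle, from a complex taken as formed.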